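Start at the reactant end of the path, before any bond has started to change, with the whole step written out: `CCC(=O)[C:5]1=[CH:2][C@H:7](C)[C:4](=[O:6])[CH2:3]1>>CCC(=O)[C:5](/[CH:2]=[CH:7]\C)=[CH2:3].[C-:4]#[O+:6]`. As drawn, from left to right, this step is a cheletropic loss of carbon monoxide from a cyclic ketone to a diene.

The reactant, `CCC(=O)[C:5]1=[CH:2][C@H:7](C)[C:4](=[O:6])[CH2:3]1`, is a five-membered ring; read round, its atoms are C5, C2, C7, C4 and C3. C4 is the ring's ketone carbon, double-bonded to O6, and its two ring neighbours are C7 and C3. C5 and C2 share the ring's one carbon-carbon double bond. C3 is a methylene carbon lying between C4 and C5. C7 is the stereocentre of the ring and holds a methyl group and a hydrogen. C2 holds a hydrogen. C5 holds the ring's other substituent, a propanoyl group, and the carbonyl of that group stands outside the list of changing bonds.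

Now the bookkeeping, atom by atom. Two bonds break, C7-C4 and C3-C4, and these are the two ring bonds of the ketone carbon. C4 and O6 leave as `[C-:4]#[O+:6]`, and the ring is open. No new bond forms between atoms that were apart in the reactant, so everything else on the list is a change of order. C7-C2 rises to a double bond. C5-C3 rises to a double bond. C2-C5 drops to a single bond. C4-O6 is drawn as a double bond in the ketone and as a triple bond in carbon monoxide.

What stays behind is the diene `[CH2:3]=[C:5](/[CH:2]=[CH:7]\C)C(=O)CC`, a chain of C3, C5, C2 and C7 with a double bond at each end. C3 is now a terminal methylene carbon with its two hydrogens. C5 is an inner carbon of the diene and still carries the propanoyl group. C7 still carries its methyl group, and it is a stereocentre no longer. The C7-C2 double bond is drawn cis, with C5 and the methyl group on the same side.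

So the two carbons that part from C4 carry different things: C7 bears the methyl group and a hydrogen, C3 bears two hydrogens. The propanoyl group sits on C5, the direct neighbour of C3 and of C2, and two bonds away from C7.

A bond's progress is the share made of its change in Wiberg bond order from end to end of the path; the energies, electronic, in the gas phase, at B3LYP-D3(BJ)/def2-SVP, count from the minimum at the reactant end of the path. 56.3 kcal/mol is the barrier, +30.8 kcal/mol the reaction energy. At the saddle point C7-C4 measures 2.21 Å (bond order 0.33) and C3-C4 measures 2.12 Å (bond order 0.40). The 333 steps of its class, computed alike, have a median of 58% for how far the two breaking bonds have come at the saddle point, and eight of ten lie between 56% and 60%; here it is 62% on the mean: this step lies over the upper end of that span. Up to a reaction energy of +28.4 kcal/mol, their median, these steps make up the less uphill half, with saddle points at a median of 57%; the other half at 58%: within a point of each other: in this class the two halves do not part; this step is of the more uphill half. Its class beside two others computed alike, in the order of their median reaction energies; each gives that median and the median of how far the bonds have come at the saddle points: an intramolecular Diels-Alder reaction, 166 steps: -36.3 kcal/mol, 35%; a 1,3-dipolar cycloaddition of a diazo compound to an alkene, 657 steps: -23.3 kcal/mol, 34%; this step's class, 333 steps: +28.4 kcal/mol, 58%. In this step's class the bonds have come within 2 points of the class's median in eight of ten or more of the steps: so much to allow for on a next step of the class. At the more reliable ωB97M-V/def2-TZVP the median reaction energy for the 1,3-dipolar cycloaddition of a diazo compound to an alkene would be about -31 kcal/mol in place of -23.3 kcal/mol.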